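How high is the barrier for this sugar ring to move? Take the drawing first: `[OH:5][C@H:2]1[C@H:6]([NH2:8])[C@@H:1]([OH:13])[C@@H:11]([C@H:12]([O:4]1)[CH2:10][OH:7])[O:9][C@@H]1O[C@H](CO)[C@H]([C@H](O)[C@H]1N)O[C@H]1[C@H](N)[C@H]([C@@H]([C@H](O1)CO)O)O`. The neural network potential OrbMol v2 supplied energies and geometries. The moving ring is C11-C12-O4-C2-C6-C1, with O4 as its ring oxygen, and O9 on C11 ties it to the neighbouring sugar. What happens here is a tetrahydropyran ring leaving its chair.

The forecaster, given the drawing and the motion alone, took the starting chair for the unfavourable inverted form, with every ring substituent axial. It placed the arm C10 on C12, O5 on C2 and O13 on C1 together on one face, where they crowded one another, and paired O9 on C11, which carries the neighbouring sugar, with N8 on C6 on the other. Much of that strain, it reasoned, could be released in a twist form, where these groups splay apart. The barrier was therefore judged to be lower than for an ordinary equatorial chair, yet the ring still had to pass a half-chair with eclipsing along C1-C6 and C6-C2. The forecaster also counted the hydroxyl groups at O5 and O13 bonding to each other, and N8 interacting with O9, as contacts that had to stretch or break on the way out. It settled on a mild barrier and, weighing lost ring stability against relieved crowding and new hydrogen bonds, committed to the end lying slightly below the start.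

Now turn to the calculation. In the chair, O9 on C11 is axial, C10 on C12 is axial, O5 on C2 is axial, N8 on C6 is axial and O13 on C1 is axial. The two minima are a chair and a boat-like form. Counting starts at the starting form, with gas-phase electronic energy. The ring crosses a 1.6 kcal/mol barrier. The path started from a single initial conformer. For the barrier the forecast stood at 5.0 kcal/mol, 3.4 kcal/mol too high. The second minimum sits 2.3 kcal/mol below the first, and from that minimum the ring faces a barrier of 3.9 kcal/mol for the way back. The forecast of -1.5 kcal/mol for the end minus the start proved 0.8 kcal/mol too high. The total pucker of the ring reads 0.51 Å in the transition state, against 0.44 Å in the chair and 0.68 Å in the boat-like form. Now watch the hydroxyl on C2: H5 sits on O5, and O7 belongs to the arm on C12. At the saddle point the distance H5···O7 reads 2.3 Å; it is 1.8 Å in the chair and 3.9 Å in the boat-like form. The group joined through C1-O13 turns as well. The potential aims to copy ωB97M-V in def2-TZVPD. Whether this chair is the lower of the two was not computed. The opposite chair lies beyond this step and was not calculated.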